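In `Br[C:8]#[N+:9][O-:4].C/[CH:1]=[N:7]/C>>C[C@@H:1]1[O:4][N:9]=[C:8](Br)[N:7]1C`, which bonds have to be made and which broken?

The bonds to make are C8-N7, from the nitrile carbon to the imine nitrogen, and O4-C1, from the oxide oxygen to the imine carbon. The step drawn here, read from left to right, is a 1,3-dipolar cycloaddition of a nitrile oxide to an imine. The nitrile oxide `Br[C:8]#[N+:9][O-:4]` runs from bromine through C8 and N9 to O4, with a triple bond C8-N9, a formal positive charge on N9 and a formal negative charge on O4. The imine `C/[CH:1]=[N:7]/C` has the double bond N7-C1, with a methyl group on each of these two atoms and a hydrogen on C1. On the product side no link between atoms is gone: N7-C1 drops to a single bond, and C8-N9 stands as a double bond. The product `C[C@@H:1]1[O:4][N:9]=[C:8](Br)[N:7]1C` is an uncharged ring of five atoms, O4, N9, C8, N7 and C1, with a stereocentre at C1.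

The energies are electronic, in the gas phase; one set of geometries, optimised at B3LYP-D3(BJ)/def2-SVP, serves both levels; reaction energies are differences between the separate, relaxed molecules of the two sides. This step's reaction energy reads -46.9 kcal/mol at B3LYP-D3(BJ)/def2-SVP and -53.0 kcal/mol at ωB97M-V/def2-TZVP; that is a shift of -6.1 kcal/mol. For this class (74 counted steps), the median shift is -4.7 kcal/mol and eight of ten fall between -6.1 kcal/mol and -3.9 kcal/mol; this step, one of those counted, lies at the lower end of that span. For a further step in this class, the class's rule gives its reaction energy at ωB97M-V/def2-TZVP as the one at B3LYP-D3(BJ)/def2-SVP less 4.7 kcal/mol, with a margin of 1.4 kcal/mol, as far as that span reaches from the median; what the margin covers is the shift's spread among the counted steps, not the error of either level. Worked on this step, -46.9 kcal/mol less 4.7 kcal/mol makes -51.6 kcal/mol; at ωB97M-V/def2-TZVP the calculation gives -53.0 kcal/mol, a gap of 1.4 kcal/mol, inside the margin.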